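How high is the barrier of this step, and which of the numbers that can be quoted for it is the one meant?

Let us go slowly, and start with the reaction as drawn: `N#C[C:3]1=[C:7](C#N)[C@@:9]2(C3OCCO3)[CH:2]=[CH:1][C@@H:10]1[CH2:8][CH2:5]2>>N#C[c:3]1[c:7](C#N)[c:9](C2OCCO2)[cH:2][cH:1][cH:10]1.[CH2:8]=[CH2:5]`. Look at the atoms around the two bonds that break, C9-C5 and C10-C8. C9 is a bridgehead that carries the dioxolane ring, and its neighbour C7 carries a cyano group. C10 is the other bridgehead and carries a hydrogen, and its neighbour C3 carries the other cyano group. C7 and C3 are joined by one drawn double bond, and C2 and C1 are joined by another. The bridge C8-C5 links the two bridgeheads through two methylene groups. On the right of the arrow it stands alone as ethylene, and the remaining ring is a benzene ring bearing both cyano groups and the dioxolane ring.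

The step drawn here, read from left to right, is a retro-Diels-Alder loss of an alkene from a bicyclooctadiene to an arene.

From the structures alone, one would expect a rigid cage to give up a great deal of energy on becoming a flat benzene ring and free ethylene. The forecaster reasoned that losing two sigma bonds for two pi bonds would trim that gain, and it expected a clearly downhill reaction. It reasoned that both bridge bonds would have to stretch considerably before the new ring could pay anything back. It judged that the substituents would lower the barrier slightly.

One saddle point can be quoted as several numbers, all of them correct, and the answer depends on what you fix. First, the terms of the count: unless something else is named, an energy here is an electronic energy at ωB97M-V/def2-TZVP on geometries from B3LYP-D3(BJ)/def2-SVP in the gas phase, and a barrier is counted from the reactant at its lowest located minimum. The step has a barrier in electronic energy above the reactant at its lowest located minimum at ωB97M-V/def2-TZVP//B3LYP-D3(BJ)/def2-SVP in the gas phase that comes to 37.7 kcal/mol. The blind forecast of 36.0 kcal/mol for the barrier in electronic energy above the reactant at its lowest located minimum at ωB97M-V/def2-TZVP//B3LYP-D3(BJ)/def2-SVP in the gas phase lies 1.7 kcal/mol under the calculated value and counts as a hit.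

Now keep the geometries and vary the method: the barrier in electronic energy above the reactant at its lowest located minimum in the gas phase, always with the saddle point and the minima on both sides as optimised at B3LYP-D3(BJ)/def2-SVP, comes to 31.2 kcal/mol at B3LYP-D3(BJ)/def2-SVP, 30.7 kcal/mol at B3LYP-D3(BJ)/6-31G(d), 34.7 kcal/mol at M06-2X/def2-TZVP and 37.7 kcal/mol at ωB97M-V/def2-TZVP. Taking the geometry's own level as the starting point, going from B3LYP-D3(BJ)/def2-SVP to B3LYP-D3(BJ)/6-31G(d)//B3LYP-D3(BJ)/def2-SVP, in electronic energy in the gas phase, moves the barrier, counted from the reactant at its lowest located minimum, by 0.4 kcal/mol, which counts as about the same. Likewise, going from B3LYP-D3(BJ)/def2-SVP to M06-2X/def2-TZVP//B3LYP-D3(BJ)/def2-SVP, in electronic energy in the gas phase, raises the barrier, counted from the reactant at its lowest located minimum, by 3.5 kcal/mol.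

That leaves where the step leads. The path has a 3.9 kcal/mol reaction energy in electronic energy between the minima at the two ends of the path at ωB97M-V/def2-TZVP//B3LYP-D3(BJ)/def2-SVP in the gas phase. It also has a -0.7 kcal/mol reaction energy in electronic energy between the minima at the two ends of the path at B3LYP-D3(BJ)/def2-SVP in the gas phase. The two sides show an 8.3 kcal/mol reaction energy in electronic energy between the separate, relaxed molecules of the two sides at ωB97M-V/def2-TZVP//B3LYP-D3(BJ)/def2-SVP in the gas phase. The blind forecast of -20.0 kcal/mol for the reaction energy in electronic energy between the separate, relaxed molecules of the two sides at ωB97M-V/def2-TZVP//B3LYP-D3(BJ)/def2-SVP in the gas phase lies 28.3 kcal/mol under the calculated value.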